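Question: how high is the barrier of the step `Fc1c(F)c(F)c([C:5]2=[CH:7][C@@H:6]3O[C@H:9]2[CH:2]=[CH:8]3)c(F)c1F>>Fc1c(F)c(F)c([C:5]#[CH:7])c(F)c1F.o1[cH:6][cH:8][cH:2][cH:9]1`, and what does each level of theory used here give for it?

Answer: two bonds break, C6-C7 and C9-C5, and none forms. As drawn, from left to right, this step is a retro-Diels-Alder loss of an alkyne from a 7-oxanorbornadiene to a furan. In the reactant, the carbons C5, C7, C6, C8, C2 and C9 make up a six-membered ring, an oxygen bridges C6 and C9, and the pentafluorophenyl group stands on C5. Both carbon-oxygen bonds stay in place. The carbons C5 and C7 leave as the alkyne, so C5-C7 rises to a triple bond. In the ring that remains, C6-C8 and C2-C9 each rise to a double bond and C8-C2 drops to a single bond.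

The saddle point and the minima on both sides were optimised at B3LYP-D3(BJ)/def2-SVP in the gas phase, and every other level in this answer is a single point on those structures. How high does the saddle point stand at the level of the geometry, what is the energy of the step from one side to the other, and what shift does each other level bring to the barrier? The level is B3LYP-D3(BJ)/def2-SVP in the gas phase and the energies are given in electronic energy, unless something else is named; a barrier is counted from the reactant at its lowest located minimum. For the geometry's own level, the calculation arrives at a barrier of 35.4 kcal/mol in electronic energy above the reactant at its lowest located minimum at B3LYP-D3(BJ)/def2-SVP in the gas phase. The step carries a reaction energy in electronic energy between the separate, relaxed molecules of the two sides at B3LYP-D3(BJ)/def2-SVP in the gas phase that comes to 14.9 kcal/mol.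

Now the single points, taking one method with its two basis sets and then the remaining method. What does M06-2X/6-31G(d) make of the same structures? On those geometries, the calculation yields a barrier of 41.1 kcal/mol in electronic energy above the reactant at its lowest located minimum at M06-2X/6-31G(d)//B3LYP-D3(BJ)/def2-SVP in the gas phase. For the two sides it has a reaction energy in electronic energy between the separate, relaxed molecules of the two sides at M06-2X/6-31G(d)//B3LYP-D3(BJ)/def2-SVP in the gas phase that comes to 18.7 kcal/mol. In electronic energy in the gas phase, the change from B3LYP-D3(BJ)/def2-SVP to M06-2X/6-31G(d)//B3LYP-D3(BJ)/def2-SVP raises the barrier, counted from the reactant at its lowest located minimum, by 5.6 kcal/mol.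

The same method with its other basis set comes next: what does M06-2X/def2-TZVP give? On the same geometries, the calculation delivers a barrier of 37.9 kcal/mol in electronic energy above the reactant at its lowest located minimum at M06-2X/def2-TZVP//B3LYP-D3(BJ)/def2-SVP in the gas phase. Its counterpart for the two sides is a reaction energy in electronic energy between the separate, relaxed molecules of the two sides at M06-2X/def2-TZVP//B3LYP-D3(BJ)/def2-SVP in the gas phase that comes to 12.1 kcal/mol. In electronic energy in the gas phase, the change from B3LYP-D3(BJ)/def2-SVP to M06-2X/def2-TZVP//B3LYP-D3(BJ)/def2-SVP raises the barrier, counted from the reactant at its lowest located minimum, by 2.4 kcal/mol.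

That leaves the remaining method: what does ωB97X-D/def2-TZVP make of the same geometries? Computed on those geometries, the answer is a barrier of 40.7 kcal/mol in electronic energy above the reactant at its lowest located minimum at ωB97X-D/def2-TZVP//B3LYP-D3(BJ)/def2-SVP in the gas phase. Between the two sides stands a reaction energy in electronic energy between the separate, relaxed molecules of the two sides at ωB97X-D/def2-TZVP//B3LYP-D3(BJ)/def2-SVP in the gas phase that comes to 14.0 kcal/mol. In electronic energy in the gas phase, the change from B3LYP-D3(BJ)/def2-SVP to ωB97X-D/def2-TZVP//B3LYP-D3(BJ)/def2-SVP raises the barrier, counted from the reactant at its lowest located minimum, by 5.3 kcal/mol.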